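The forecaster thought, on seeing the structures, of two neighbours trading places. The reactant is `C[C@@H](ON)[C@@H](N)C(=O)O` and the product is `C[C@H](C(=O)O)[C@H](N)ON`, and with labels the whole step is `C[C@@H:5]([O:9]N)[C@@H:4](N)[C:6](=O)O>>C[C@H:5]([C:6](=O)O)[C@H:4](N)[O:9]N`. Read off the drawing, the carboxyl carbon C6 is bonded to C4 in the reactant and to C5 in the product. The aminooxy oxygen O9 goes the other way round: it is bonded to C5 in the reactant and to C4 in the product. The amino group stays on C4 and the methyl group stays on C5. Four bonds change between the two drawings. C5-C6 forms and C4-O9 forms. C4-C6 breaks and C5-O9 breaks. The four reacting atoms make up a ring of four at the transition state.

The forecaster pictured both migrating groups bridging C4 and C5 at once. It reasoned that this would force four partial bonds onto two carbons that would stay roughly tetrahedral. The forecaster judged the carboxyl group a poor migrating group, because its carbon would have no lone pair to help it bridge. It reasoned that the oxygen could bridge somewhat better through its lone pairs, and that the amino group on C4 might give some help as O9 comes in. The forecaster thought these effects would only trim a barrier that should be very high for a closed-shell exchange of this kind. The forecaster argued that reactant and product should be much alike in their bonding, so that the transition state would be central. To the forecaster the breaking bond from C4 to the carboxyl carbon should be stretched, and the forming bond from C4 to oxygen should still be long.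

Now the calculated saddle point. The geometry comes first: the four-membered ring shows C5-C6 at 2.28 Å and C4-O9 at 2.22 Å and C4-C6 at 2.38 Å and C5-O9 at 2.06 Å at the transition state. A word on terms is needed for what comes next: by bond order is meant the Wiberg bond order in the IAO basis, by charge the IAO charge, at B3LYP-D3(BJ)/def2-SVP on the data set's geometries. For the two bonds that break, the bond order of C5-O9 at the transition state, 0.30, is larger than that of C4-C6, 0.15. For the two bonds that form, the bond order of C5-C6 at the transition state, 0.24, is larger than that of C4-O9, 0.16. Each bond can also be given as its share of the change between reactant and product. On the bonds that break: C4-C6 has made 84% of its change in bond order at the transition state, and C5-O9 has made 71% of its change in bond order. On the bonds that form: C5-C6 has made 24% of its change in bond order, and C4-O9 has made 15% of its change in bond order. Across the carboxyl carbon, at the transition state, C4-C6 is further along than C5-C6. Across the oxygen, at the transition state, C4-O9 is less advanced than C5-O9. Over the whole ring, on average the four forming and breaking bonds stand at 49% of their change in bond order at the transition state. The calculation also gives a synchronicity of 0.60 at the transition state. The charges in the ring come out as -0.49 e on O9 at the transition state, 0.28 e on C6 and 0.13 e on C4.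

How high does this saddle point stand? On the convention: energies are given in electronic energy at B3LYP-D3/TZVP in the gas phase, unless something else is named, and a barrier is counted from the reactant as the data set optimised it on its own. Bond orders and charges are ours, at B3LYP-D3(BJ)/def2-SVP on the geometries of the RGD1 data set; the energies are that set's own, at B3LYP-D3/TZVP; the set assigned the saddle point to this reaction with a trained classifier, and it reports no path followed from it at a DFT level. For the forward direction the calculation gives a 76.7 kcal/mol barrier in electronic energy at B3LYP-D3/TZVP in the gas phase (above the reactant as the data set optimised it on its own). Between the two sides it gives a reaction energy of -8.5 kcal/mol in electronic energy at B3LYP-D3/TZVP in the gas phase (between the molecules of the two sides, each as the data set optimised it on its own). For the way back it gives an 85.2 kcal/mol reverse barrier in electronic energy at B3LYP-D3/TZVP in the gas phase (above the product as the data set optimised it on its own).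

That leaves the verdicts, item by item. On the barrier: the blind forecast of 70.0 kcal/mol for the barrier in electronic energy at B3LYP-D3/TZVP in the gas phase (above the reactant as the data set optimised it on its own) lies 6.7 kcal/mol under the calculated value. On the bond from C4 to the oxygen: the blind forecast of 1.95 Å for C4-O9 at the transition state is 0.27 Å shorter than the calculated value. On the bond from C4 to the carboxyl carbon: the forecast of 2.10 Å for C4-C6 is 0.28 Å shorter than the calculated value. On the place of the saddle point between the two sides: the blind forecast that the transition state would be central holds: the transition state is central.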